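Here is what we have on the board: `C/[N:1]=[CH:8]/[N-:3][N+:6]#[C:2]c1ccccc1F>>C[n:1]1[cH:8][n:3][n:6][c:2]1-c1ccccc1F`. Let us look at the neighbours of the reacting atoms. C2 carries a benzene ring with a fluorine on the ring carbon next to the point of attachment. N1 carries a methyl group, and C8, the atom linking N1 to N3, carries a single hydrogen. The formal charges sit on N3, negative, and on N6, positive. The product, `Cn1cnnc1-c1ccccc1F`, has no formal charges and holds a five-membered ring. As drawn, from left to right, this step is a ring closure of an N-imidoyl nitrile imine to a 4H-1,2,4-triazole.

One bond forms, C2-N1, and the drawing shows no bond breaking. Around it the drawing has to be rewritten: a triple bond at C2-N6, a double bond at C8-N1 and a single bond at N3-C8 all end up inside that ring. Throughout, bond orders are Wiberg bond orders in the IAO basis and charges are IAO charges, at B3LYP-D3(BJ)/def2-SVP. We now have questions for the saddle point. How close are N1 and C2 there? How much of the new bond exists? How far have the neighbouring ring bonds moved? And as the two ends approach, does charge pass from one to the other?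

The optimised structure has a C2-N1 distance of 2.43 Å at the transition state. For comparison, the product has a C2-N1 distance of 1.38 Å at the product end of the path. The new link carries a bond order of 0.20 for C2-N1 at the transition state. C2-N1 has covered 13% of the way to its product bond order. The ring bonds around it show a bond order of 2.20 for C2-N6, a bond order of 1.73 for C8-N1 and a bond order of 1.20 for N3-C8. Turning to the charges, N1 has a charge of -0.35 e on N1 at the reactant end of the path and a charge of -0.33 e on N1 at the transition state. Its partner has a charge of 0.09 e on C2 at the reactant end of the path and a charge of 0.15 e on C2 at the transition state. The transition state is early, and the path runs in one stage.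

How high is the climb to this point? The setting, unless another is named: electronic energy, ωB97M-V/def2-TZVP//B3LYP-D3(BJ)/def2-SVP, the gas phase, with a barrier measured from the minimum at the reactant end of the path. The calculation gives a barrier of 5.1 kcal/mol at ωB97M-V/def2-TZVP//B3LYP-D3(BJ)/def2-SVP in the gas phase, in electronic energy, above the minimum at the reactant end of the path. Does a surrounding medium shift that? The barrier, counted from the reactant at its lowest located minimum, moves by 0.2 kcal/mol on the way from the gas phase into the SMD (solvation model based on density) continuum model of acetonitrile, at B3LYP-D3(BJ)/def2-SVP, in electronic energy: the two values count as about the same. And where does the step end? The closed ring comes with a -59.3 kcal/mol reaction energy at ωB97M-V/def2-TZVP//B3LYP-D3(BJ)/def2-SVP in the gas phase, in electronic energy, between the minima at the two ends of the path.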